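Start with the groups on the reacting atoms. The step as drawn is `C/[CH:8]=[CH:1]/[N-:2][N+:5]#[C:7]C1OCCO1>>C[C@@H:8]1[CH:1]=[N:2][N:5]=[C:7]1C1OCCO1`. C8 carries the methyl group and one hydrogen, and it is joined by a double bond to C1. C7 is the carbon of the triple bond to N5, and it carries the dioxolane ring. Between these two carbons stand C1, the negatively charged N2 and the positively charged N5, so the chain has a carbon at each end. One new bond forms, C7-C8, and that closes a five-membered ring holding both nitrogens. In the drawn product C1-C8 drops to a single bond, N2-C1 rises to a double bond, N5-C7 drops to a double bond, and C8 is a stereocentre bearing the methyl group. The step drawn here, read from left to right, is a 1,5-electrocyclisation of an N-vinyl nitrile imine.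

The saddle point and the minima on both sides were optimised at B3LYP-D3(BJ)/def2-SVP, and every other level here is a single point on those geometries. How high is the barrier at the geometry's own level? What does each other level give for this same saddle point, and how far apart are the numbers?

Here the level is B3LYP-D3(BJ)/def2-SVP in the gas phase, energies are told in electronic energy and a barrier is measured from the reactant at its lowest located minimum, save where something else is named. For this step the calculation has a barrier of 17.2 kcal/mol at B3LYP-D3(BJ)/def2-SVP in the gas phase, in electronic energy, above the reactant at its lowest located minimum. The first single point gives a barrier of 21.0 kcal/mol at B3LYP/def2-SVP//B3LYP-D3(BJ)/def2-SVP in the gas phase, in electronic energy, above the reactant at its lowest located minimum. With the basis set changed, the saddle point comes out with a barrier of 15.1 kcal/mol at B3LYP-D3(BJ)/6-31G(d)//B3LYP-D3(BJ)/def2-SVP in the gas phase, in electronic energy, above the reactant at its lowest located minimum. On that same basis set, a second functional gives a barrier of 15.9 kcal/mol at M06-2X/6-31G(d)//B3LYP-D3(BJ)/def2-SVP in the gas phase, in electronic energy, above the reactant at its lowest located minimum. The final level, with a functional and a basis set of its own, gives a barrier of 14.1 kcal/mol at ωB97M-V/def2-TZVP//B3LYP-D3(BJ)/def2-SVP in the gas phase, in electronic energy, above the reactant at its lowest located minimum.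

Now the product against the reactant, in the same sequence of levels. The geometry's own level gives a reaction energy of -36.3 kcal/mol at B3LYP-D3(BJ)/def2-SVP in the gas phase, in electronic energy, between the reactant and the product, each at its lowest located minimum. The first single point gives a reaction energy of -32.1 kcal/mol at B3LYP/def2-SVP//B3LYP-D3(BJ)/def2-SVP in the gas phase, in electronic energy, between the reactant and the product, each at its lowest located minimum. Next comes a reaction energy of -40.3 kcal/mol at B3LYP-D3(BJ)/6-31G(d)//B3LYP-D3(BJ)/def2-SVP in the gas phase, in electronic energy, between the reactant and the product, each at its lowest located minimum. The second functional gives a reaction energy of -47.3 kcal/mol at M06-2X/6-31G(d)//B3LYP-D3(BJ)/def2-SVP in the gas phase, in electronic energy, between the reactant and the product, each at its lowest located minimum. The final level gives a reaction energy of -48.3 kcal/mol at ωB97M-V/def2-TZVP//B3LYP-D3(BJ)/def2-SVP in the gas phase, in electronic energy, between the reactant and the product, each at its lowest located minimum.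

How far does each barrier stand from the one at the geometry's own level? Taking the levels in the same sequence, going from B3LYP-D3(BJ)/def2-SVP to B3LYP/def2-SVP//B3LYP-D3(BJ)/def2-SVP, in electronic energy in the gas phase, raises the barrier, counted from the reactant at its lowest located minimum, by 3.8 kcal/mol. With the basis set changed, going from B3LYP-D3(BJ)/def2-SVP to B3LYP-D3(BJ)/6-31G(d)//B3LYP-D3(BJ)/def2-SVP, in electronic energy in the gas phase, lowers the barrier, counted from the reactant at its lowest located minimum, by 2.1 kcal/mol. For the second functional, going from B3LYP-D3(BJ)/def2-SVP to M06-2X/6-31G(d)//B3LYP-D3(BJ)/def2-SVP, in electronic energy in the gas phase, lowers the barrier, counted from the reactant at its lowest located minimum, by 1.3 kcal/mol. And for the final level, going from B3LYP-D3(BJ)/def2-SVP to ωB97M-V/def2-TZVP//B3LYP-D3(BJ)/def2-SVP, in electronic energy in the gas phase, lowers the barrier, counted from the reactant at its lowest located minimum, by 3.1 kcal/mol.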